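`COc1ccc([C@:4]2(C)[CH:8]=[CH:1][CH2:9][S:7]2(=O)=O)cc1>>COc1ccc(/[C:4](C)=[CH:8]/[CH:1]=[CH2:9])cc1.O=[S:7]=O`

`C[C@:4]1(c2ccc([N+](=O)[O-])cc2)[CH:8]=[CH:1][CH2:9][S:7]1(=O)=O>>C/[C:4](c1ccc([N+](=O)[O-])cc1)=[CH:8]\[CH:1]=[CH2:9].O=[S:7]=O`

The two reactions shown share their class: either one, taken from left to right as drawn, is a cheletropic loss of sulfur dioxide from a 3-sulfolene to a diene.

One group is swapped between these two structures: the 4-methoxyphenyl member has a 4-methoxyphenyl group where the 4-nitrophenyl member has a 4-nitrophenyl group. On the left of each arrow stands one molecule, built around a five-membered ring. Walking round that ring from the sulfur, S7 carries two oxygens and is bonded to C4 and to C9. C4 carries a methyl group and the aryl group and is bonded to C8. C8 and C1 share the ring's double bond, and C1 is bonded to the methylene carbon C9.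

On the right of each arrow stand two molecules: an open-chain diene running C4, C8, C1, C9, and sulfur dioxide, which holds S7 and its two oxygens.

In both reactions, C4-S7 and C9-S7 are gone on the right. C4-C8 rises to a double bond, C1-C9 rises to a double bond, and C8-C1 drops to a single bond.

On the left, the changed group sits directly on C4, the carbon bonded to S7. On the right, it sits on C4 again, now the end carbon of the diene. Within that group, the methoxy or nitro substituent stands further off, on the benzene ring at the position opposite the carbon bonded to C4.

Lower means more negative or less positive, and a lower member is named only where the two differ by more than 1.0 kcal/mol; the four numbers rest on the structures optimised at B3LYP-D3(BJ)/def2-SVP; for both members the reaction energy is taken between the separate, relaxed molecules of the two sides, right-hand side less left-hand side; the four reaction energies are electronic energies, computed for the gas phase.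

The 4-methoxyphenyl member has a reaction energy of 13.4 kcal/mol at M06-2X/def2-TZVP, the 4-nitrophenyl member one of 12.1 kcal/mol; the 4-nitrophenyl member's reaction energy is the lower of the two, by 1.3 kcal/mol.

At ωB97M-V/def2-TZVP, 14.8 kcal/mol is computed as the reaction energy of the 4-methoxyphenyl member, 13.6 kcal/mol as that of the 4-nitrophenyl member; the two differ by 1.2 kcal/mol, with the 4-nitrophenyl member the lower.

On paper, the 4-nitrophenyl member's reaction forwards and the 4-methoxyphenyl member's backwards add up to an exchange, whose energy is the 4-nitrophenyl member's reaction energy less the 4-methoxyphenyl member's.

The shifts from M06-2X/def2-TZVP to ωB97M-V/def2-TZVP are +1.4 kcal/mol (the 4-methoxyphenyl member) and +1.5 kcal/mol (the 4-nitrophenyl member); with its sign, the difference is -1.3 kcal/mol before and -1.2 kcal/mol after the change, 0.1 kcal/mol apart.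

For this class the count runs over 397 pairs, which draw on 293 reactions: signs aside, the median is 0.9 kcal/mol for a reaction energy's shift and 0.2 kcal/mol for a difference's change, and 0.5 kcal/mol bounds the change in eight pairs out of ten; 300 pairs can be ranked at M06-2X/def2-TZVP, and at ωB97M-V/def2-TZVP the ranking is unchanged in 285, reversed in none and lost, as too close, in 15; this pair is part of that count.

If the pair is a new one of this class, the difference at ωB97M-V/def2-TZVP can be put equal to the one at M06-2X/def2-TZVP, a rule that is off by 0.5 kcal/mol or less eight times out of ten; the lower member stays the lower in 285 of 300 pairs that can be ranked; for a single reaction energy the median shift is 0.9 kcal/mol, two times the difference's 0.2 kcal/mol or more; the counts compare one setting with the other and give no verdict on either level.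

This pair: a change of 0.1 kcal/mol in the difference, within the 0.5 kcal/mol that covers eight pairs in ten; and the 4-nitrophenyl member keeps the lower reaction energy from M06-2X/def2-TZVP to ωB97M-V/def2-TZVP.

How often such an estimate holds was counted on some computed cases of the class; for further cases it may hold less often.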